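`CN(C)C(=O)[CH:1]=[N+:9]=[N-:4].C[C:6]([N+](=O)[O-])=[CH2:3]`

The bonds change in a ring of five atoms at the saddle point: C1, N9 and N4 from one molecule, C3 and C6 from the other. The three-atom partner is `CN(C)C(=O)[CH:1]=[N+:9]=[N-:4]`, a diazo compound whose carbon C1 also carries a dimethylamide carbonyl group. Its chain runs from C1 through the positively charged N9 to the negatively charged end nitrogen N4. The two-atom partner is `C[C:6]([N+](=O)[O-])=[CH2:3]`, an alkene with a plain methylene end, C3, and a carbon, C6, that holds both a methyl group and a nitro group.

Reading the drawn product `CN(C)C(=O)[C@@H:1]1[N:9]=[N:4][CH2:3][C@:6]1(C)[N+](=O)[O-]` tells what has to happen. C1-C6 forms, and N4-C3 forms. That joins the amide-bearing carbon to the nitro-bearing carbon, and the end nitrogen to the methylene carbon. C1-N9 drops to a single bond, and C6-C3 drops to a single bond as well. The two nitrogens stay joined by a double bond in the product, now without formal charges. The product has two neighbouring stereocentres, C1 and C6.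

For somebody planning this addition, the number of interest is the barrier. A barrier quoted in a paper, though, always belongs to some level of theory. How high is it here at the level that produced the geometries? What do other levels give when they are applied as single points to the same set of optimised structures, the saddle point and the minima on both sides? By how much does each differ from the first?

The convention comes before any number: the level is B3LYP-D3(BJ)/def2-SVP in the gas phase and the energies are given in electronic energy, unless something else is named; a barrier is counted from the separated molecules. Here the saddle point, with the amide carbonyl group s-trans to the reacting double bond beside it, has a barrier in electronic energy above the separated molecules at B3LYP-D3(BJ)/def2-SVP in the gas phase that comes to 11.0 kcal/mol.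

Now the other levels, one after another. The next level in line yields a barrier in electronic energy above the separated molecules at M06-2X/6-31G(d)//B3LYP-D3(BJ)/def2-SVP in the gas phase that comes to 12.9 kcal/mol. With the next basis set the result is a barrier in electronic energy above the separated molecules at M06-2X/6-311+G(d,p)//B3LYP-D3(BJ)/def2-SVP in the gas phase that comes to 15.5 kcal/mol. The fourth level returns a barrier in electronic energy above the separated molecules at PBE0-D3(BJ)/def2-TZVP//B3LYP-D3(BJ)/def2-SVP in the gas phase that comes to 15.6 kcal/mol.

The reaction energies come next, in the same order of levels. The geometry's own level has a reaction energy of -27.6 kcal/mol in electronic energy between the separate, relaxed molecules of the two sides at B3LYP-D3(BJ)/def2-SVP in the gas phase. Then comes a reaction energy of -34.9 kcal/mol in electronic energy between the separate, relaxed molecules of the two sides at M06-2X/6-31G(d)//B3LYP-D3(BJ)/def2-SVP in the gas phase. After that stands a reaction energy of -30.9 kcal/mol in electronic energy between the separate, relaxed molecules of the two sides at M06-2X/6-311+G(d,p)//B3LYP-D3(BJ)/def2-SVP in the gas phase. The list closes with a reaction energy of -29.8 kcal/mol in electronic energy between the separate, relaxed molecules of the two sides at PBE0-D3(BJ)/def2-TZVP//B3LYP-D3(BJ)/def2-SVP in the gas phase.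

What remains is the difference of each barrier from that of the geometry's own level. Going from B3LYP-D3(BJ)/def2-SVP to M06-2X/6-31G(d)//B3LYP-D3(BJ)/def2-SVP, in electronic energy in the gas phase, raises the barrier, counted from the separated molecules, by 1.9 kcal/mol. Going from B3LYP-D3(BJ)/def2-SVP to M06-2X/6-311+G(d,p)//B3LYP-D3(BJ)/def2-SVP, in electronic energy in the gas phase, raises the barrier, counted from the separated molecules, by 4.5 kcal/mol. Going from B3LYP-D3(BJ)/def2-SVP to PBE0-D3(BJ)/def2-TZVP//B3LYP-D3(BJ)/def2-SVP, in electronic energy in the gas phase, raises the barrier, counted from the separated molecules, by 4.6 kcal/mol.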